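Student: What do the two molecules of this step carry at their reacting atoms, and what changes between the two sides?

Tutor: Start from the drawing: `COc1cccc([C:3]#[N+:7][O-:5])c1.C[C:1]#[CH:9]>>COc1cccc(-[c:3]2[n:7][o:5][cH:9][c:1]2C)c1`.

The step drawn here, read from left to right, is a 1,3-dipolar cycloaddition of a nitrile oxide to an alkyne.

C3, the carbon end of the nitrile oxide, bears a benzene ring with a methoxy group meta to it. N7 is triply bonded to C3 and carries a formal plus charge, and O5, at the other end of that chain, carries a formal minus charge. The second molecule is propyne: C1 bears the methyl group, C9 bears one hydrogen, and a triple bond joins the two.

On the product side stands one molecule with two new bonds. C3-C1 forms between the aryl-bearing carbon and the methyl-bearing carbon, and O5-C9 forms between the oxygen and the hydrogen-bearing carbon. The product holds a five-membered ring that runs C3, N7, O5, C9, C1. No bond breaks outright as drawn. C3-N7 and C1-C9 are both triple bonds on the reactant side, and in a drawing with localised bonds each stands as a double bond in the product. The formal charges of N7 and O5 have no counterpart in the product, which is drawn neutral at every atom.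

Both reaction energies are differences between the separate, relaxed molecules of the two sides, product side less reactant side; throughout this class two molecules become one; geometries, harmonic frequencies and energies are all computed at B3LYP-D3(BJ)/def2-SVP in the gas phase; each species counts as an ideal gas at 1 atm, 298.15 K. A correction of +17.8 kcal/mol leads from this step's reaction energy of -78.1 kcal/mol in electronic energy to -60.3 kcal/mol in free energy. By itself the entropy term is +14.2 kcal/mol: of two molecules' translation and rotation only one molecule's is left in the product; zero-point energy and thermal enthalpy make up the other +3.6 kcal/mol of the correction. For the 22,021 computed steps of whatever class in which two molecules become one, the largest with 28 non-hydrogen atoms, the median of the corrections is +18.1 kcal/mol and four in five fall between +16.1 kcal/mol and +19.7 kcal/mol; where no class is known, add 18.1 kcal/mol to the electronic reaction energy and keep a margin of 2.0 kcal/mol. The margin is too narrow for some kinds of joining, though, whose correction is only about 15 kcal/mol. For the 231 steps counted in this class alone the correction has a median of +18.6 kcal/mol and spans +17.1 kcal/mol to +20.4 kcal/mol in four cases of five; this step's own correction lies inside that range. The reaction energy in free energy of a further step of this class is estimated by its electronic reaction energy plus 18.6 kcal/mol, the margin being 1.8 kcal/mol (how far that range reaches from its median); it is the correction's spread that the margin measures: how accurate the reaction energy is at this level is another matter. Worked on this step, the rule by the count of molecules gives -60.0 kcal/mol; computed: -60.3 kcal/mol; 0.3 kcal/mol apart, inside the count's margin of 2.0 kcal/mol. The class's rule, worked likewise: -78.1 kcal/mol plus 18.6 kcal/mol gives -59.5 kcal/mol, 0.8 kcal/mol from the computed -60.3 kcal/mol, inside the class's margin of 1.8 kcal/mol; of the two the rule by the count of molecules lands nearer.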